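The bonds to be made and broken can be read from the atom labels in this drawing: `CO[C:6](=[O:8])[CH-:3][N+:1]#[C:4]c1cccc(C(F)(F)F)c1>>CO[c:6]1[o:8][c:4](-c2cccc(C(F)(F)F)c2)[n:1][cH:3]1`. The step drawn here, read from left to right, is a ring closure of a C-acyl nitrile ylide to an oxazole.

On the left stands the ylide, an open chain with formal charges on two neighbouring atoms. C6 is the carbon of a methyl ester: it is double-bonded to O8, carries the methoxy group and is joined to C3. C3 bears one hydrogen and the formal negative charge, and its other neighbour is N1, which bears the formal positive charge. N1 is triply bonded to C4. C4 carries a phenyl ring with a trifluoromethyl group in the meta position. O8 has C6 as its one partner on this side of the arrow.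

On the right stands a neutral molecule with no formal charges, an oxazole with a five-membered ring of three carbons, one nitrogen and one oxygen. The one new bond is C4-O8, and it closes the ring. No connection between two atoms is lost outright. The remaining changes in the drawing are changes of bond multiplicity. C6-O8 drops to a single bond. C3-C6 rises to a double bond. C4-N1, triple on the left, is drawn double on the right. In the product the methoxy group stands on C6, and O8 now links C6 to C4, the ring carbon that carries the substituted phenyl ring. C3 is the one ring carbon with a hydrogen.

Electronic energies in the gas phase are used throughout; one set of geometries, optimised at B3LYP-D3(BJ)/def2-SVP, serves both levels; by reaction energy is meant the difference between the reactant and the product, each at its lowest located minimum. The reaction energy of this step is -24.0 kcal/mol at B3LYP-D3(BJ)/def2-SVP, -30.5 kcal/mol at ωB97M-V/def2-TZVP, a shift of -6.5 kcal/mol. Within the class, over 54 counted steps, the median shift is -7.9 kcal/mol, with eight of ten between -8.7 kcal/mol and -6.6 kcal/mol; among those counted, this step lies over that span. With a further step of this class in hand, its reaction energy at B3LYP-D3(BJ)/def2-SVP less 7.9 kcal/mol stands for the one at ωB97M-V/def2-TZVP, give or take 1.3 kcal/mol (how far that span reaches from its median); such a margin covers the move from one level to the other and says nothing of the error left at the second. For this step the rule yields -24.0 kcal/mol less 7.9 kcal/mol, that is -31.9 kcal/mol, where ωB97M-V/def2-TZVP gives -30.5 kcal/mol, a gap of 1.4 kcal/mol, outside the margin; without the median shift the two values lie 6.5 kcal/mol apart.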